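What changes between the two sides of this step, and what can the count of molecules tell me about it? Begin with the groups at the reacting atoms, which the drawing gives directly: `C[B:1](C)[O:7][CH:5]=[CH2:3].C=C[CH:8]=[O:4]>>C=C[C@@H:8]([CH2:3][CH:5]=[O:7])[O:4][B:1](C)C`. The left side holds two molecules, `C=COB(C)C` and `C=CC=O`, and the right side holds one, `C=C[C@@H](CC=O)OB(C)C`.

The step drawn here, read from left to right, is an aldol addition of a boron enolate to an aldehyde over a ring of six in which boron passes from the enolate's oxygen to the aldehyde's.

In the enolate, boron B1 carries two methyl groups besides O7. O7 stands on C5, a carbon with one hydrogen, and C5 is double-bonded to C3, an unsubstituted methylene end. In the aldehyde, C8 carries one hydrogen and a vinyl group, and O4 is its doubly bonded oxygen.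

Now compare the two sides, bond by bond. Two bonds are new on the product side: C3-C8, which joins the methylene end to the aldehyde carbon, and B1-O4, which places the boron on the former aldehyde oxygen. One bond is gone: O7-B1. C5-O7 rises to a double bond, and C5 is an aldehyde carbon in the product. C3-C5 drops to a single bond, and O4-C8 drops to a single bond as well. C3 is now a methylene link between C5 and C8. C8 is a stereocentre in the product, drawn with one configuration.

A single level serves throughout, B3LYP-D3(BJ)/def2-SVP in the gas phase, for geometries and harmonic frequencies too; throughout this class two molecules become one; each reaction energy is the difference between the separate, relaxed molecules of the two sides: what the product side has, less what the reactant side has; ideal gases, 1 atm for each species, 298.15 K: so the free energies are defined; the entropy term is the step's change of entropy times minus the temperature, and entropy that is lost gives that term a plus sign. This step has an electronic reaction energy of -24.0 kcal/mol; in free energy it stands at -8.7 kcal/mol: a correction of +15.3 kcal/mol. One molecule is left where two moved and turned freely, their lost motion now vibration: the entropy term alone comes to +12.8 kcal/mol; beside the entropy term stands +2.5 kcal/mol of zero-point energy and thermal enthalpy. Class aside, over 30,148 computed steps in which two molecules become one, none larger than 28 non-hydrogen atoms, the middle one of the corrections is +18.1 kcal/mol; four in five stay between +16.0 kcal/mol and +19.8 kcal/mol; where no class is known, the rule by the count of molecules serves: add 18.1 kcal/mol to the electronic reaction energy and keep a margin of 2.1 kcal/mol. That margin comes from the classes counted, most of them cycloadditions, and does not hold for every class: many steps that join two molecules add only about 15 kcal/mol. +16.3 kcal/mol is the median correction of 70 counted steps of this one class; four in five of them lie from +15.0 kcal/mol to +16.9 kcal/mol; the step told here stands inside that range. With the class known, add 16.3 kcal/mol to a further step's electronic reaction energy to get the one in free energy, with a margin of 1.3 kcal/mol, which is that range's greatest distance from the median and holds at least four in five of the counted corrections; such a margin covers the correction alone and says nothing of how accurate either reaction energy is. For this step the estimate by the count of molecules is -5.9 kcal/mol, the computed value -8.7 kcal/mol: 2.8 kcal/mol away, outside the count's margin of 2.1 kcal/mol. Worked with the class's median, -24.0 kcal/mol plus 16.3 kcal/mol comes to -7.7 kcal/mol, which lies 1.0 kcal/mol from the computed -8.7 kcal/mol, inside the class's margin of 1.3 kcal/mol; on this step the class's rule is the closer of the two.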